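Which groups sit on or next to the reacting atoms in `C[C:7](=[CH:6][CH-:9][N+:5](c1cccc(C#N)c1)=[CH2:10])[CH3:4]>>C[C:7](/[CH:6]=[CH:9]\[N:5](c1cccc(C#N)c1)[CH3:10])=[CH2:4]`? The hydrogen H4 stands on C4, a methyl carbon attached to C7, and C7 bears a second methyl group. At the other end, C10 is a methylene carbon double-bonded to N5. N5 carries a phenyl ring with a cyano group in the meta position.

As drawn, from left to right, this step is a [1,6] shift of hydrogen from a methyl group, cis to the dipole on the far carbon of the vinyl group, to the methylene end of a vinyl azomethine ylide, giving an N-methyl-1-aminodiene.

What is each molecule? The reactant `[CH2:10]=[N+:5]([CH-:9][CH:6]=[C:7](C)[CH3:4])c1cccc(C#N)c1` is neutral overall and is drawn with two formal charges: plus on N5 and minus on C9, the carbon next to N5. The product `[CH2:4]=[C:7](C)/[CH:6]=[CH:9]\[N:5]([CH3:10])c1cccc(C#N)c1` is drawn with no formal charges. Its diene runs through C4, C7, C6 and C9, and N5 stands on the C9 end as a tertiary amine nitrogen.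

Which bonds to hydrogen change? H4-C10 forms and H4-C4 breaks. H4 passes between the two ends of the six-atom chain C4, C7, C6, C9, N5, C10. The methyl group at C4 becomes a methylene end, and the methylene end at C10 becomes a methyl group.

What happens in the chain between those ends? C4-C7 rises to a double bond, and C6-C9 rises to a double bond. C7-C6 drops to a single bond, and N5-C10 drops to a single bond.

How is the new double bond in the middle of the product drawn? C7 and N5 stand cis across C6-C9.

In this class one molecule becomes another; both reaction energies are differences between the reactant and the product, each at its lowest located minimum, product side less reactant side; the geometries, the harmonic frequencies and the energies all come from one level, B3LYP-D3(BJ)/def2-SVP in the gas phase; 298.15 K, every species an ideal gas at 1 atm; the entropy term means minus the temperature times the entropy of the product side less that of the reactant side, so lost entropy shows as a plus.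

The correction of this step is +2.6 kcal/mol: its reaction energy is -26.1 kcal/mol in electronic energy and -23.5 kcal/mol in free energy.

As many molecules come out as went in, so free motion is neither won nor lost to speak of: the entropy term alone comes to +1.2 kcal/mol; beside the entropy term stands +1.4 kcal/mol of zero-point energy and thermal enthalpy.

Across all classes, over 17,607 computed steps in which one molecule becomes another (none larger than 26 non-hydrogen atoms), the correction has a median of +0.1 kcal/mol, and four in five lie between -1.6 kcal/mol and +3.1 kcal/mol; so the rule by the count of molecules reads, for a step of no known class: its electronic reaction energy unchanged, with 3.0 kcal/mol as the margin.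

In this class by itself 127 steps are counted: a median correction of +1.4 kcal/mol, with four in five from +0.3 kcal/mol to +2.5 kcal/mol; this step lies over that range.

The class's rule gives a further step's reaction energy in free energy as its electronic reaction energy plus 1.4 kcal/mol, and its margin is 1.1 kcal/mol, and at least four in five of the counted corrections lie that near the median; both margins are on the correction between the two kinds of energy, neither on the level's own error; 1.1 kcal/mol on a median correction of 1.4 kcal/mol: more than half: what the class adds for a further step is the direction of the correction more than a number.

On this step the rule by the count of molecules adds nothing: -26.1 kcal/mol against -23.5 kcal/mol computed, 2.6 kcal/mol apart, inside the count's margin of 3.0 kcal/mol.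

By the class's median, -26.1 kcal/mol plus 1.4 kcal/mol, the estimate for this step is -24.7 kcal/mol: a gap of 1.2 kcal/mol to the computed -23.5 kcal/mol, outside the class's margin of 1.1 kcal/mol; the nearer estimate is the class's.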